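The drawing comes first: `C[C:3](=[O:8])[O:9][CH2:1][C@@H:7](C)c1ccc(C(F)(F)F)cc1>>C[C:3]([OH:8])=[O:9].C[C:7](c1ccc(C(F)(F)F)cc1)=[CH2:1]`. On C7 sit a methyl group, the hydrogen H7 and a benzene ring that carries a trifluoromethyl group in the para position. Next to C7 stands the methylene carbon C1, which is joined through O9 to the carbonyl carbon C3. C3 bears O8 and a methyl group of its own. The step drawn here, read from left to right, is an ester pyrolysis (syn elimination of an acid from a carboxylic or carbonic ester).

The drawn structures fix the bond changes. H7-O8 forms, while H7-C7 and C1-O9 break. C7-C1 rises to a double bond, O9-C3 rises to a double bond, and C3-O8 drops to a single bond. The atoms H7, O8, C3, O9, C1 and C7 form a ring of six atoms at the transition state. The aromatic ring and its trifluoromethyl group are drawn alike on both sides.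

How high does this saddle point lie? From which zero is its height counted? And how far does the number move when the geometries stay as they are and the level of theory is exchanged? All the barriers below belong to one and the same saddle point, and each has a meaning only with its zero and level attached.

To give that height a meaning, unless the sentence names something else, read every energy as electronic energy at ωB97M-V/def2-TZVP on geometries from B3LYP-D3(BJ)/def2-SVP in the gas phase and every barrier as measured from the reactant at its lowest located minimum. The calculation assigns the saddle point a barrier of 50.7 kcal/mol in electronic energy above the reactant at its lowest located minimum at ωB97M-V/def2-TZVP//B3LYP-D3(BJ)/def2-SVP in the gas phase.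

One molecule enters this step, and the point where the path itself begins is a starting point of its own. The count from there is a barrier of 50.7 kcal/mol in electronic energy above the minimum at the reactant end of the path at ωB97M-V/def2-TZVP//B3LYP-D3(BJ)/def2-SVP in the gas phase.

The level of theory is the next thing to vary, with the structures held in place. Keeping the structures of the saddle point and of the minima on both sides as B3LYP-D3(BJ)/def2-SVP gave them, the barrier in electronic energy above the reactant at its lowest located minimum in the gas phase is 45.9 kcal/mol at B3LYP-D3(BJ)/def2-SVP, 48.9 kcal/mol at B3LYP-D3(BJ)/6-31G(d), 55.2 kcal/mol at M06-2X/6-31G(d), 52.1 kcal/mol at M06-2X/def2-TZVP and 50.7 kcal/mol at ωB97M-V/def2-TZVP. Each change can also be stated against the level that supplied the geometries. In electronic energy in the gas phase, the change from B3LYP-D3(BJ)/def2-SVP to B3LYP-D3(BJ)/6-31G(d)//B3LYP-D3(BJ)/def2-SVP raises the barrier, counted from the reactant at its lowest located minimum, by 3.0 kcal/mol. The second comparison has the same form: in electronic energy in the gas phase, the change from B3LYP-D3(BJ)/def2-SVP to M06-2X/6-31G(d)//B3LYP-D3(BJ)/def2-SVP raises the barrier, counted from the reactant at its lowest located minimum, by 9.3 kcal/mol. The third one completes the series: in electronic energy in the gas phase, the change from B3LYP-D3(BJ)/def2-SVP to M06-2X/def2-TZVP//B3LYP-D3(BJ)/def2-SVP raises the barrier, counted from the reactant at its lowest located minimum, by 6.2 kcal/mol.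

Where does the step lead? On the right stand `C[C:3](=[O:9])[OH:8]`, with the former H7 now on O8, and `[CH2:1]=[C:7](C)c1ccc(C(F)(F)F)cc1`, with C7 doubly bonded to C1.

The path ends with a reaction energy that comes to 7.8 kcal/mol in electronic energy between the minima at the two ends of the path at B3LYP-D3(BJ)/def2-SVP in the gas phase.

The calculation also gives a reaction energy that comes to 8.9 kcal/mol in electronic energy between the minima at the two ends of the path at ωB97M-V/def2-TZVP//B3LYP-D3(BJ)/def2-SVP in the gas phase.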